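`COC(=O)C[N+:1](=[CH2:3])[O-:8].CC[C:5](C)=[CH2:4]`

Five atoms make up the ring in which the bonds change: C3, N1 and O8 on one partner, C4 and C5 on the other. The step as drawn is `COC(=O)C[N+:1](=[CH2:3])[O-:8].CC[C:5](C)=[CH2:4]>>CC[C@:5]1(C)[CH2:3][N:1](CC(=O)OC)[O:8][CH2:4]1`. As drawn, from left to right, this step is a 1,3-dipolar cycloaddition of a nitrone to an alkene.

Read the two reactants atom by atom. In `COC(=O)C[N+:1](=[CH2:3])[O-:8]` the nitrogen N1 carries a positive formal charge and the oxygen O8 a negative one. N1 is double-bonded to the methylene carbon C3, and its third substituent is a methylene group that bears the methyl ester. In `CC[C:5](C)=[CH2:4]` the double bond runs between the terminal methylene carbon C4 and the carbon C5, and C5 also bears a methyl group and an ethyl group.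

The drawn product, `CC[C@:5]1(C)[CH2:3][N:1](CC(=O)OC)[O:8][CH2:4]1`, holds a five-membered ring in which oxygen and nitrogen are neighbours, and it carries no formal charges. C3-C5 is a new bond, and O8-C4 is a new bond. C3-N1 drops to a single bond. C5-C4 drops to a single bond. The transition state of this path is exo, with methyl as the reference group.

Three things stay open: what the two pairs of atoms measure on the climb, where the transition state lies and how high it stands, and how far the forming bonds have come there. For all of this, the level is B3LYP-D3(BJ)/def2-SVP in the gas phase, the energies are given in electronic energy and a barrier is counted from the complex of the two partners, unless something else is named. Charges are IAO charges and bond orders are Wiberg bond orders in the IAO basis.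

Take C3 and C5, then O8 and C4. What separates each pair on the climb, and what energy goes with those distances? Once 24% of the stretch of the path in which the bonds change lies behind, the electronic energy at B3LYP-D3(BJ)/def2-SVP in the gas phase has come to 14.1 kcal/mol above the complex of the two partners; C3-C5 measures 2.50 Å (bond order 0.12), O8-C4 measures 2.40 Å (0.12).

Where does the transition state lie? The transition state comes at 50% of the stretch of the path in which the bonds change.

How high does it stand? The calculation finds a barrier of 19.2 kcal/mol at B3LYP-D3(BJ)/def2-SVP in the gas phase, in electronic energy, above the complex of the two partners. Beside it stands a barrier of 22.0 kcal/mol at ωB97M-V/def2-TZVP//B3LYP-D3(BJ)/def2-SVP in the gas phase, in electronic energy, above the complex of the two partners.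

How far have the two forming bonds come there? The two forming bonds have made 39% of their change in bond order at the transition state, on average: by that measure (under 40% early, over 60% late) it is early; where it lies on the way, in per cent of the stretch, is another measure. The path runs in one stage.

What do C3-C5 and O8-C4 measure on the other side of the transition state? Once 98% of the stretch of the path in which the bonds change lies behind, the electronic energy at B3LYP-D3(BJ)/def2-SVP in the gas phase has come to 11.5 kcal/mol below the complex of the two partners; C3-C5 measures 1.62 Å (bond order 0.92), O8-C4 measures 1.59 Å (0.88). At 98% of that stretch the path is not yet at its end: the energy there lies 9.1 kcal/mol above the minimum at the product end of the path. The step has a reaction energy of -20.6 kcal/mol at B3LYP-D3(BJ)/def2-SVP in the gas phase, in electronic energy, between the minima at the two ends of the path.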